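`Cc1ccc([C:7]2=[CH:5][CH2:3][C:9](=[O:1])[C@H:2]2C)cc1`

The bonds to account for are C3-C9 and C2-C9, which break, and C3-C5, C7-C2, C5-C7 and C9-O1, which change their order, in this reaction as drawn: `Cc1ccc([C:7]2=[CH:5][CH2:3][C:9](=[O:1])[C@H:2]2C)cc1>>Cc1ccc(/[C:7]([CH:5]=[CH2:3])=[CH:2]/C)cc1.[C-:9]#[O+:1]`. The step drawn here, read from left to right, is a cheletropic loss of carbon monoxide from a cyclic ketone to a diene.

The reactant, `Cc1ccc([C:7]2=[CH:5][CH2:3][C:9](=[O:1])[C@H:2]2C)cc1`, is a five-membered cyclic ketone, and the ring is best read by walking round it from the carbonyl group. C9 is the carbonyl carbon, it carries O1, and it has two carbon neighbours in the ring, C3 and C2. C3 is a methylene carbon with two hydrogens and no other group on it. C3 is bonded to C5, which carries one hydrogen and is joined to C7 by the ring's carbon-carbon double bond. C7 is bonded to C2, and C2 closes the ring back to C9. The double bond therefore stands apart from the carbonyl group, with C3 on one side and C2 on the other.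

The groups sit on two neighbouring ring atoms. C7 carries a para-tolyl group, a benzene ring with a methyl group opposite the point of attachment. C2 carries a methyl group and one hydrogen, and it is drawn as a stereocentre. The two carbons bonded to C9 are thus a bare methylene carbon, C3, and a methyl-bearing carbon, C2, which stands next to the aryl-bearing C7.

Two bonds break and none forms between atoms that were apart. C9 and O1 leave as carbon monoxide, `[C-:9]#[O+:1]`, and C9-O1, a double bond in the ketone, is drawn as a triple bond in that product. The other four ring atoms stay in the open-chain diene, `Cc1ccc(/[C:7]([CH:5]=[CH2:3])=[CH:2]/C)cc1`. C3-C5 rises to a double bond, which leaves C3 as a terminal methylene carbon. C7-C2 rises to a double bond as well. C5-C7 drops to a single bond. In the diene, C7 still carries the para-tolyl group, and C2 still carries its methyl group and its hydrogen.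

Counted from the minimum at the reactant end of the path, the energies are electronic, at B3LYP-D3(BJ)/def2-SVP in the gas phase; how far a bond has come is measured by the share made of its change in Wiberg bond order from end to end of the path. 58.1 kcal/mol up to the saddle point, +31.4 kcal/mol from end to end of the path. The saddle point has C3-C9 at 2.29 Å (bond order 0.32) and C2-C9 at 2.00 Å (bond order 0.46). There the two breaking bonds have come 59% of their way on the mean; in its class, 333 steps computed alike, the median is 58% and eight of ten lie between 56% and 60%: this step lies at the upper edge of that span, within a point of its end. Up to a reaction energy of +28.4 kcal/mol, their median, these steps make up the less uphill half, with saddle points at a median of 57%; the other half at 58%: within a point of each other: in this class the two halves do not part; this step is of the more uphill half. Three classes computed alike, in the order of their median reaction energies, each with that median and with the median of how far the bonds have come at its saddle points: 57 steps of the kind a 1,3-dipolar cycloaddition of an azomethine imine to an alkyne: -58.7 kcal/mol, 24%; 43 steps of the kind a retro-Diels-Alder loss of an alkene from a bicyclooctadiene to an arene: -10.3 kcal/mol, 50%; this step's own class, 333 steps: +28.4 kcal/mol, 58%. Eight of ten or more of the steps of this step's class keep within 2 points of its median; allow for as much on a next step of the class.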